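`CC(=O)O[CH:9]=[CH2:5].O=[N+]([O-])c1cccc([C:8](=[O:10])[O:3][OH:7])c1>>CC(=O)O[C@H:9]1[CH2:5][O:7]1.O=[N+]([O-])c1cccc([C:8]([OH:10])=[O:3])c1`

`FC(F)(F)[CH:9]=[CH2:5].O=[N+]([O-])c1cccc([C:8](=[O:10])[O:3][OH:7])c1>>FC(F)(F)[C@H:9]1[CH2:5][O:7]1.O=[N+]([O-])c1cccc([C:8]([OH:10])=[O:3])c1`

As drawn, from left to right, either reaction is an epoxidation of an alkene by a peracid (the Prilezhaev reaction).

Same in both: the oxidant, a peracid on an aromatic ring, with a nitro group meta to the ring position that holds C8. C8 is double-bonded to O10 and single-bonded to O3; O3 is bonded to O7, and O7 holds H7. Same too is the alkene's far end: C5 is a terminal methylene, double-bonded to C9, and C9 holds one hydrogen and the substituent.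

In each reaction the alkene takes up O7. C5-O7 and C9-O7 form, closing a three-membered ring of C5, C9 and O7. C5-C9 drops to a single bond. O7-O3 breaks and O7-H7 breaks. H7-O10 forms. C8-O10 drops to a single bond, and O3-C8 rises to a double bond.

The one change between the reactions is the group on C9. In the acetoxy member it is an acetoxy group, bonded to C9 through its ester oxygen. In the trifluoromethyl member it is a trifluoromethyl group, bonded to C9 through its carbon, which holds three fluorines. Either way the group sits directly on a reacting atom: C9 is one of the two carbons bonded to O7 in the product.

The acetoxy member gives the epoxide with the acetoxy group on C9, the trifluoromethyl member the epoxide with the trifluoromethyl group on C9. Both give one aromatic carboxylic acid, with C8 double-bonded to O3 and the former H7 on O10.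

The barriers are told in electronic energy, in the gas phase; no lower barrier is named where the two lie within 1.0 kcal/mol; both levels are asked on one set of geometries, optimised at B3LYP-D3(BJ)/def2-SVP; for either member a barrier is the height above the separated molecules.

At M06-2X/def2-TZVP the barrier is 25.1 kcal/mol for the acetoxy member and 31.9 kcal/mol for the trifluoromethyl member; between the two lies a gap of 6.8 kcal/mol, the acetoxy member being the lower.

The acetoxy member comes to a barrier of 20.9 kcal/mol at ωB97M-V/def2-TZVP, the trifluoromethyl member to one of 27.6 kcal/mol; the acetoxy member's is the lower by 6.7 kcal/mol.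

From M06-2X/def2-TZVP to ωB97M-V/def2-TZVP the acetoxy member's barrier moves by -4.2 kcal/mol and the trifluoromethyl member's by -4.3 kcal/mol; the gap between the two, counted as the trifluoromethyl member's barrier less the acetoxy member's, changes from +6.8 kcal/mol to +6.7 kcal/mol, by 0.1 kcal/mol.

For the 570 pairs counted in this class, which 412 reactions make up, the same change of level moves a barrier by 4.1 kcal/mol in the median and a pair's gap by 0.2 kcal/mol, sizes without sign; eight of ten gaps move by 0.5 kcal/mol or less; 443 of the pairs have a gap that is called at M06-2X/def2-TZVP: at ωB97M-V/def2-TZVP the order is kept in 422 of these, turned round in none and too close to call in 21; the count holds this pair too.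

Turning to a further pair of the class, the gap at ωB97M-V/def2-TZVP is estimated as the gap at M06-2X/def2-TZVP, plus or minus 0.5 kcal/mol in eight cases of ten; against a gap's 0.2 kcal/mol, a barrier's own median move is 4.1 kcal/mol: twice as much or more; how true either level is lies outside these numbers.

This pair's gap moves by 0.1 kcal/mol, within the 0.5 kcal/mol that eight of ten keep; and the order stands: the lower barrier is the acetoxy member's at M06-2X/def2-TZVP and at ωB97M-V/def2-TZVP.

How often such an estimate holds was counted on some computed cases of the class; for further cases it may hold less often.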